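Start at the reactant end, with the open chain as drawn: `Fc1c(F)c(F)c([C:1]#[N+:8][N-:7][C:2](C(F)(F)F)=[CH2:5])c(F)c1F>>Fc1c(F)c(F)c([C:1]2=[N:8][N:7]=[C:2](C(F)(F)F)[CH2:5]2)c(F)c1F`. As drawn, from left to right, this step is a 1,5-electrocyclisation of an N-vinyl nitrile imine.

Reading the left side: C1 is the carbon that carries the pentafluorophenyl ring, and it is joined by a triple bond to N8. N8 bears the formal plus charge, its neighbour N7 the formal minus charge. N7 is bonded to C2, C2 carries the trifluoromethyl group, and C2 is doubly bonded to C5, a methylene end. So the chain runs C1, N8, N7, C2, C5, five atoms in a row with C1 and C5 at its two ends.

Reading the right side: C1 and C5 are bonded, and the same five atoms make a five-membered ring with no formal charges left. The one new bond in the drawing is C1-C5, and no two atoms lose their link. C1-N8 is drawn triple on the left and double on the right. N7-C2 rises to a double bond. C2-C5 drops to a single bond. N7-N8 is drawn single on both sides. The aryl ring stays on C1, the trifluoromethyl group stays on C2, and C5 keeps its two hydrogens.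

Conventions for my later self: the level is B3LYP-D3(BJ)/def2-SVP in the gas phase, the energies are given in electronic energy and a barrier is counted from the minimum at the reactant end of the path, unless something else is named. Bond language too: the charges are IAO charges and the bond orders are of Wiberg's kind, in the IAO basis.

The atoms to watch along the path are C1 and C5. 1% into the stretch of the path in which the bonds change, the electronic energy at B3LYP-D3(BJ)/def2-SVP in the gas phase stands at 14.4 kcal/mol above the minimum at the reactant end of the path; C1-C5 is 2.66 Å long (bond order 0.14).

Where does the transition state lie? The transition state is reached at 31% of the stretch of the path in which the bonds change.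

How high is the barrier? The climb comes out as a barrier that comes to 18.8 kcal/mol in electronic energy above the minimum at the reactant end of the path at B3LYP-D3(BJ)/def2-SVP in the gas phase. Right beside it stands a barrier that comes to 14.9 kcal/mol in electronic energy above the minimum at the reactant end of the path at ωB97M-V/def2-TZVP//B3LYP-D3(BJ)/def2-SVP in the gas phase.

How far has the bond change come at the transition state? Judged by how far the bond change has come at the transition state, 27% (under 40% early, over 60% late), the transition state is early; the per cent of the stretch says where it lies on the way, which is another measure.

Where is C1-C5 half changed? C1-C5 is half changed at 48% of the stretch of the path in which the bonds change. Back to C1 and C5 at that place on the path. 48% into the stretch of the path in which the bonds change, the electronic energy at B3LYP-D3(BJ)/def2-SVP in the gas phase stands at 15.6 kcal/mol above the minimum at the reactant end of the path; C1-C5 is 2.18 Å long (bond order 0.55).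

The path goes on beyond the point at 48% of that stretch: the energy there is still 51.9 kcal/mol above the minimum at the product end of the path. The step as drawn has a reaction energy that comes to -36.3 kcal/mol in electronic energy between the minima at the two ends of the path at B3LYP-D3(BJ)/def2-SVP in the gas phase. This step's reaction energy is better taken from ωB97M-V/def2-TZVP, which on the same geometries gives -47.4 kcal/mol.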